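We begin at the reactant end of the path, with the two molecules on the left of the arrow, and we take our time over the drawing: `C[N-:6][N+:9]#[C:2]C(F)(F)F.COB(OC)[CH:5]=[CH2:8]>>COB(OC)[C@H:5]1[C:2](C(F)(F)F)=[N:9][N:6](C)[CH2:8]1`. As drawn, from left to right, this step is a 1,3-dipolar cycloaddition of a nitrile imine to an alkene.

Let us go through the left side atom by atom. In the nitrogen-containing molecule, N6 carries a methyl group and a formal negative charge, and N9 carries a formal positive charge. N9 is joined to C2 by a triple bond, and C2 carries the trifluoromethyl group. In the other molecule, C5 and C8 share the double bond. C5 carries the boron atom with its two methoxy groups, and C8 is the methylene end.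

Now the right side. We see a ring of five atoms: C2, N9, N6, C8 and C5, in that sequence around the ring. The formal charges are gone. The methyl group stays on N6, the trifluoromethyl group stays on C2, and the boron atom stays on C5, so boron and trifluoromethyl stand on neighbouring ring atoms. Two bonds form: C2-C5 and N6-C8. C5-C8 drops to a single bond. C2-N9 is drawn triple on the left and double on the right.

To walk the path we need two conventions. Bond orders are Wiberg bond orders in the IAO basis. What follows is electronic energy at B3LYP-D3(BJ)/def2-SVP in the gas phase, with each barrier counted from the complex of the two partners, wherever nothing else is named.

Let us put our eyes on the two pairs of atoms that have to bond, C2 with C5 and N6 with C8. The point at 1% of the stretch of the path in which the bonds change has an electronic energy at B3LYP-D3(BJ)/def2-SVP in the gas phase of 3.7 kcal/mol above the complex of the two partners, with 2.75 Å for C2-C5 (bond order 0.04), 2.76 Å for N6-C8 (0.06).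

Where does the transition state lie? The transition state lies at 35% of the stretch of the path in which the bonds change.

How high does it stand? The climb comes out as a barrier of 6.4 kcal/mol at B3LYP-D3(BJ)/def2-SVP in the gas phase, in electronic energy, above the complex of the two partners. Right beside it we write a barrier of 8.5 kcal/mol at ωB97M-V/def2-TZVP//B3LYP-D3(BJ)/def2-SVP in the gas phase, in electronic energy, above the complex of the two partners.

How far have the two forming bonds come at that saddle point? At the transition state the two forming bonds stand, on average, at 22% of their change in bond order; under 40% counts as early and over 60% as late, so it is early; the per cent of the stretch measures something else, the place on the way. Along the path the bonds change in one stage.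

Then we return to the same two pairs, C2 with C5 and N6 with C8. The point at 51% of the stretch of the path in which the bonds change has an electronic energy at B3LYP-D3(BJ)/def2-SVP in the gas phase of 3.5 kcal/mol above the complex of the two partners, with 2.26 Å for C2-C5 (bond order 0.38), 2.11 Å for N6-C8 (0.45).

From the point at 51% of that stretch the energy has 65.2 kcal/mol yet to fall to the minimum at the product end of the path. The step as drawn carries a -61.7 kcal/mol reaction energy at B3LYP-D3(BJ)/def2-SVP in the gas phase, in electronic energy, between the minima at the two ends of the path.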